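Let us begin with what the forecaster could see, and what not. It had the two drawn molecules, the product, the list of bonds that change, and the kind of number asked for; it had no number from any calculation. We put the reaction on the board: `CC[C:5]#[N+:1][N-:8]C.CO[C:6]#[CH:4]>>CC[c:5]1[n:1][n:8](C)[cH:4][c:6]1OC`. To fix the names, partner A is `CC[C:5]#[N+:1][N-:8]C`, which bears N1, C5 and N8, and partner B is `[CH:4]#[C:6]OC`, which bears C4 and C6. Reading the drawing, C5-C6 forms and N8-C4 forms, and a five-membered ring closes. C5 carries the ethyl group, N8 a methyl group, C6 the methoxy group, and C4 a hydrogen.

Now the reasoning from the structures alone. The forecaster reasoned that the methoxy group would push electron density toward C4, and that C6 would be the electrophilic end of the alkyne. It reasoned that the nucleophilic character of the dipole should sit on N8, and that C5 should be its electrophilic end. To the forecaster, the pairing asked about would therefore join like with like, an electronic mismatch. The barrier was expected to stand somewhat above that of the other orientation. The forecaster thought it should still stay moderate, because the dipole was judged reactive and the product was expected to give a strong driving force.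

On geometry, the forecaster argued that carbon-carbon bonds would usually form at a shorter distance than nitrogen-carbon bonds in additions of this kind. It therefore expected C5-C6 to be the shorter of the two contacts at the saddle point. The forecaster concluded that a reactive dipole with a strongly energy-releasing outcome should reach its saddle point early, with both new contacts expected to be still long.

We turn to the optimised saddle point, and we start with the carbon-carbon contact. The calculation finds C5-C6 measuring 2.29 Å at the transition state. For this distance, the forecast of 2.20 Å for C5-C6 came out 0.09 Å too short, which counts as a hit. At the product end the same pair of atoms shows C5-C6 measuring 1.42 Å at the product end of the path.

Next to it on the board goes the nitrogen-carbon contact. The saddle point has N8-C4 measuring 2.58 Å at the transition state. The forecast of 2.38 Å for N8-C4 came out 0.20 Å too short. In the ring that results we read N8-C4 measuring 1.37 Å at the product end of the path.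

How far have the two bonds come at that point? A word on terms before we answer: by bond order is meant the Wiberg bond order in the IAO basis, by charge the IAO charge, at B3LYP-D3(BJ)/def2-SVP. In these terms C5-C6 has made 16% of its change in bond order at the transition state, and N8-C4 has made 12% of its change in bond order. We also note that on average the two forming bonds stand at 14% of their change in bond order. Concerning the place of the saddle point along the path, the blind forecast that the transition state would be early holds: the transition state is early.

What remains is the height of the climb, and for that we need a convention: what follows is electronic energy at ωB97M-V/def2-TZVP on geometries from B3LYP-D3(BJ)/def2-SVP in the gas phase wherever nothing else is named, with each barrier counted from the complex of the two partners. Across the whole path the computed change is a -112.0 kcal/mol reaction energy in electronic energy between the minima at the two ends of the path at ωB97M-V/def2-TZVP//B3LYP-D3(BJ)/def2-SVP in the gas phase. The way up to the saddle point comes out as a barrier of 11.5 kcal/mol in electronic energy above the complex of the two partners at ωB97M-V/def2-TZVP//B3LYP-D3(BJ)/def2-SVP in the gas phase. Set against that number, the blind forecast of 15.0 kcal/mol for the barrier in electronic energy above the complex of the two partners at ωB97M-V/def2-TZVP//B3LYP-D3(BJ)/def2-SVP in the gas phase came out 3.5 kcal/mol too high.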